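Here is what the forecaster saw: `C[S@@:9]([CH2:6][C:8](c1cccc(F)c1)=[CH2:4])=[O:2]>>C[S:9][O:2][CH2:4][C:8](c1cccc(F)c1)=[CH2:6]`. The forecaster pictured the oxygen O2 swinging over to the end carbon C4 while C6-S9 dissolved.

The step drawn here, read from left to right, is a [2,3]-sigmatropic rearrangement of an allylic sulfoxide or selenoxide (the Mislow-Evans type).

Read the left side with me. S9 carries a methyl group, the oxygen O2 and the methylene carbon C6. C6 is joined to C8, and C8 carries the fluorinated aryl ring and the double bond to C4. On the right side, O2 sits between S9 and C4, and the double bond runs from C8 to C6. So C4-O2 forms and C6-S9 breaks, C8-C6 rises to a double bond, C4-C8 drops to a single bond, and S9-O2 drops to a single bond. The reacting atoms form a ring of five atoms at the transition state.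

What did the forecaster make of those structures? The forecaster reasoned that a sulfinyl group holds a strong sulfur-oxygen bond, and that the product trades it for a weaker sulfur-oxygen single bond plus an ordinary carbon-oxygen bond. The forecaster concluded that the forward direction would be uphill in free energy. It reasoned that the transition state should therefore look like the product and be late. And the lengths? A late transition state should have C4-O2 already short, and C6-S9 should be stretched well beyond its normal length. The forecaster assumed that conjugation with the aryl ring would hold the barrier toward the lower side of its range.

Now open the calculation, and begin with the bond that breaks. In the optimised structures you meet C6-S9 at 1.89 Å at the reactant end of the path and then C6-S9 at 2.46 Å at the transition state. The forecast of 2.38 Å for C6-S9 was 0.08 Å too short, which counts as a hit.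

What about the bond that forms? On the product side you find C4-O2 at 1.43 Å at the product end of the path, and the saddle point has C4-O2 at 2.06 Å at the transition state. The forecast of 2.05 Å for C4-O2 was 0.01 Å too short, which counts as a hit.

Now take up another yardstick: the charges are IAO charges and the bond orders are of Wiberg's kind, in the IAO basis, at B3LYP-D3(BJ)/def2-SVP. The saddle point shows a C4-O2 bond order of 0.36 at the transition state and a C6-S9 bond order of 0.37. Elsewhere in the ring stand a C8-C6 bond order of 1.41, a C4-C8 bond order of 1.43 and an S9-O2 bond order of 1.16.

How far have the two bonds come? C4-O2 has covered 36% of the way to its product bond order, and C6-S9 has covered 54% of the way to its product bond order. The two forming and breaking bonds have made 45% of their change in bond order on average, and at the transition state, C4-O2 is less advanced than C6-S9. The blind forecast that the transition state would be late does not hold: the saddle point is central.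

What happens to the charges? On sulfur, compare a charge of 1.03 e on S9 at the reactant end of the path with a charge of 0.68 e on S9 at the transition state. On oxygen, set a charge of -0.86 e on O2 at the reactant end of the path beside a charge of -0.69 e on O2 at the transition state. The alkene end shows a charge of -0.27 e on C4 at the reactant end of the path and a charge of -0.16 e on C4 at the transition state. The methylene end shows a charge of -0.38 e on C6 at the reactant end of the path and a charge of -0.28 e on C6 at the transition state.

That leaves the energies. Energies are given in free energy (low modes after Grimme, 1 M) at M06-2X/def2-TZVP//B3LYP-D3(BJ)/def2-SVP in the gas phase, unless something else is named, and a barrier is counted from the reactant at its lowest located minimum.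

And the step as a whole? Here you have a -1.0 kcal/mol reaction energy in free energy (low modes after Grimme, 1 M) between the separate, relaxed molecules of the two sides at M06-2X/def2-TZVP//B3LYP-D3(BJ)/def2-SVP in the gas phase.

How high is the climb? The calculation arrives at a barrier of 23.8 kcal/mol in free energy (low modes after Grimme, 1 M) above the reactant at its lowest located minimum at M06-2X/def2-TZVP//B3LYP-D3(BJ)/def2-SVP in the gas phase. The blind forecast of 23.0 kcal/mol for the barrier in free energy (low modes after Grimme, 1 M) above the reactant at its lowest located minimum at M06-2X/def2-TZVP//B3LYP-D3(BJ)/def2-SVP in the gas phase was 0.8 kcal/mol too low, which counts as a hit. M06-2X/def2-TZVP puts this step's reaction energy too low: on the same geometries ωB97M-V/def2-TZVP gives +1.1 kcal/mol in free energy. In solution an allylic sulfoxide is as a rule more stable than its sulfenate, so that rearrangement usually runs slightly uphill.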